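Bonds to make and break: in `c1coc([C@@H:2]2[CH:6]=[CH:5][S:8]2)c1>>c1coc(/[CH:2]=[CH:6]/[CH:5]=[S:8])c1`, S8-C2 breaks, and no two atoms that stood apart become bonded. As drawn, from left to right, this step is a four-electron ring opening of a 2H-thiete. On the left stands a four-membered ring of C2, C6, C5 and S8, with its double bond between C5 and C6. On the right stands an open chain that runs from the furyl group through C2, C6 and C5 to S8, a thioaldehyde with S8 at its end. Going from left to right, C6-C2 rises to a double bond, C5-C6 drops to a single bond, and S8-C5 rises to a double bond. The furyl group sits on C2, joined through the furan carbon next to the ring oxygen, and C2 also bears one hydrogen. C5 and C6 bear one hydrogen each. C2 is a stereocentre in the ring as drawn, and that stereocentre is gone in the chain. The C6-C2 double bond is drawn trans, with the furyl group and C5 on opposite sides. S8 ends up bonded to C5 alone. Both reaction energies are differences between the reactant and the product, each at its lowest located minimum, product side less reactant side; geometries, harmonic frequencies and energies are all computed at B3LYP-D3(BJ)/def2-SVP in the gas phase; throughout this class one molecule becomes another; free energies are for ideal gases at 298.15 K, each species at 1 atm. In electronic energy the reaction energy is -17.7 kcal/mol, in free energy -17.9 kcal/mol: this step's correction comes to -0.2 kcal/mol. The entropy term alone comes to -0.6 kcal/mol: as many molecules leave as entered, and what changes is mostly vibration; the rest of the correction, +0.4 kcal/mol, is zero-point energy and thermal enthalpy. Over 14,077 computed steps of every class in which one molecule becomes another (up to 26 non-hydrogen atoms), the corrections have their median at 0.0 kcal/mol; -1.7 kcal/mol to +2.8 kcal/mol holds four in five; where no class is known, nothing is added to the electronic reaction energy; keep a margin of 2.8 kcal/mol. Counting this class alone, 52 steps give a median correction of -0.9 kcal/mol, four in five between -1.5 kcal/mol and -0.2 kcal/mol; this step's own correction lies at the upper end of that range. With the class known, take 0.9 kcal/mol off a further step's electronic reaction energy to get the one in free energy, with a margin of 0.7 kcal/mol, as far as that range reaches from the median; the two margins come from how far the corrections scatter; the error of the level itself is in neither. On this step the coarser rule adds nothing: -17.7 kcal/mol against -17.9 kcal/mol computed, 0.2 kcal/mol apart, inside the coarser rule's margin of 2.8 kcal/mol. The class's rule on this step: -17.7 kcal/mol less 0.9 kcal/mol gives -18.6 kcal/mol, 0.7 kcal/mol from the computed -17.9 kcal/mol, inside the class's margin of 0.7 kcal/mol; here the coarser rule comes nearer. B3LYP-D3(BJ)/def2-SVP puts this step's electronic reaction energy too low: on the same geometries ωB97M-V/def2-TZVP gives -9.2 kcal/mol.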